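`c1(-c2ccc(c(OC)c2)OC)cn(c(c2c1s[c:7]([cH:3]2)[C:4]([N:1]1[CH2:5]CCC[CH2:6]1)=[O:2])=O)C`

C4-N1 is the part that moves: the bond from carbonyl carbon C4 to the piperidine nitrogen N1.

`c1(-c2ccc(c(OC)c2)OC)cn(c(c2c1s[c:7]([cH:3]2)[C:4]([N:1]1[CH2:5]CCC[CH2:6]1)=[O:2])=O)C`

I read the drawing first. C4 carries O2 and hangs on C7 of a thiophene ring, and that ring is fused to a pyridone. C5 and C6 are the ring carbons on N1. The motion is a rotation about the bond from carbon to nitrogen in a tertiary amide. I also note where my numbers come from. Coordinates and energies were produced by a neural network potential, OrbMol v2. First, the blind forecast.

The forecaster began with the amide, reasoning that the barrier came mainly from breaking the donation of the nitrogen lone pair into the carbonyl, while the nearly flat nitrogen at the start gave the axis partial double-bond character. Near the saddle, it pictured the piperidine ring standing roughly perpendicular to the amide plane, with N1 pyramidalised and the axis stretched toward a single bond. It judged the barrier lower than in a simple aliphatic amide because the electron-rich thiophene ring donated into the carbonyl through C7, competing with the nitrogen, and that donation survived the rotation. It also saw some strain at the start, with C5 near the hydrogen on C3 or near sulfur, and thought rotation relieved it, though only modestly around a thiophene ring. With nothing surrounding the molecule to stabilise the polar planar amide, the barrier dropped further, while the cyclic amine, a good donor, pushed slightly the other way. The remote methoxy-bearing aryl group and the pyridone carbonyl were set aside as having little effect, and the forecaster settled on two end states nearly equal in energy.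

Now the calculation. Gas-phase electronic energy is meant, counted from the first minimum. I find a barrier of 12.5 kcal/mol. The barrier belongs to one starting conformer. On the barrier the forecaster gave 14.5 kcal/mol, which is 2.0 kcal/mol too high. The potential was trained to match ωB97M-V with def2-TZVPD. End minus start is -0.4 kcal/mol, too little to call one the lower. In the first minimum C6 stands on the side of O2, and in the second minimum C5 does. The drawing makes C6 and C5 equivalent: the two ends differ only in how the rest is folded.

I follow the angles next. The dihedral angle O2-C4-N1-C6 is about 0° in the first minimum, 64° in the transition structure and about 150° in the second minimum. The dihedral angle O2-C4-N1-C5 runs from about -150° in the first minimum to -65° at the saddle and to about 0° in the second minimum. At the transition state both groups on N1 lean toward O2, one on each face of the carbonyl plane.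

Now the bonds. In the first minimum C4-N1 is 1.36 Å, at the saddle point 1.43 Å, in the second minimum 1.36 Å. For the axis at the saddle point the guess came to 1.45 Å, 0.02 Å too long. C4-O2 is 1.22 Å in the first minimum, 1.21 Å at the saddle point and 1.22 Å in the second minimum. C4-C7 moves from 1.49 Å through 1.47 Å in the transition state to 1.49 Å.

I look beyond the amide. The group joined through C7-C4 turns as well. The tilt about C7-C4, counted from flat, reads about 0° at the transition state, against about 40° in the first minimum and about 40° in the second minimum.

Last, I check the nitrogen. The angle sum at N1 goes from 355° in the first minimum to about 340° at the saddle and to 355° in the second minimum. Just one of the two ways over the top was calculated.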